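`C[C:1]#[CH:5].CC(C)[S:3][OH:8]`

Which bonds change, and between which named atoms, when this alkyne and this sulfenic acid react? C1 of the alkyne `C[C:1]#[CH:5]` carries a methyl group and C5 carries a hydrogen, while S3 of the sulfenic acid `CC(C)[S:3][OH:8]` carries an isopropyl group and O8, and O8 carries H8. The product is `CC(C)[S@:3](/[CH:5]=[CH:1]/C)=[O:8]`. As drawn, from left to right, this step is a syn addition of a sulfenic acid to an alkyne over five centres, giving the vinyl sulfoxide. H8 passes from O8 to C1: the O8-H8 bond breaks and the C1-H8 bond forms. The C5-S3 bond forms in the same step. C1-C5, drawn triple in the alkyne, is drawn double in the product, and the sulfur-oxygen bond, drawn single in the acid, is drawn double there. S3 is drawn as a stereocentre with one configuration. Across C1-C5, H8 stands cis to S3, and the methyl group stands trans to it. One level serves throughout, B3LYP-D3(BJ)/def2-SVP, and the energies are electronic; the zero of every barrier is the separated molecules; the geometries are those optimised in the gas phase, and a solvent model enters by single-point energies on them. The barrier of this step is 11.3 kcal/mol in the gas phase, 13.3 kcal/mol in a conductor-like polarizable continuum model of toluene; that makes a shift of +2.0 kcal/mol. Looking at all 338 counted steps of this class, the median of the shifts is +1.8 kcal/mol, and +1.4 kcal/mol to +2.1 kcal/mol is the span of eight in ten; this step is one of the counted; it lies within that span. Should a further step of the class come up, its barrier in the gas phase plus 1.8 kcal/mol stands for the one in the conductor-like model of toluene, in most cases within 0.4 kcal/mol, the span's greatest distance from the median; that margin is on the change of medium alone. This step's barrier by the rule is 11.3 kcal/mol plus 1.8 kcal/mol, which is 13.1 kcal/mol, beside 13.3 kcal/mol computed in the conductor-like model of toluene, a distance of 0.2 kcal/mol, inside the margin; without the 1.8 kcal/mol of the rule the gap is 2.0 kcal/mol.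

How often such an estimate holds was counted on some computed cases of the class; for further cases it may hold less often.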